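`C[S@@:3](=[O:5])[C@H:1]1CC[CH2:9]1`

The reactant, methyl cyclobutyl sulfoxide, `C[S@@](=O)C1CCC1`, has a methyl sulfinyl group on a four-membered carbon ring. That group is joined to the ring at C1 through its sulfur, S3, and O5 stands on S3; the neighbouring ring carbon C9 carries H9. The step is drawn as `C[S@@:3](=[O:5])[C@H:1]1CC[CH2:9]1>>C[S:3][OH:5].C1C[CH:9]=[CH:1]1`. The step drawn here, read from left to right, is a sulfoxide syn elimination. The product side holds two molecules: methanesulfenic acid, `C[S:3][OH:5]`, with the former H9 on O5, and cyclobutene, `C1C[CH:9]=[CH:1]1`, with C1 and C9 as its alkene carbons. The new bond is H9-O5. H9-C9 and C1-S3 are gone, which separates the sulfur fragment from the ring. C9-C1 rises to a double bond. The sulfur-oxygen bond is drawn double in the reactant and single in the acid. The reactant is drawn with a stereocentre at S3, and neither product has a stereocentre. Both reaction energies are differences between the separate, relaxed molecules of the two sides, product side less reactant side; a single level serves throughout, B3LYP-D3(BJ)/def2-SVP in the gas phase, for geometries and harmonic frequencies too; the class is one in which one molecule becomes two. The electronic reaction energy of this step, 17.9 kcal/mol, becomes 14.9 kcal/mol with zero-point energy: the correction amounts to -3.0 kcal/mol. Every vibration keeps some energy even at absolute zero, its zero-point energy; where one molecule splits, some of its vibrations turn into translation and rotation of the two parts, which takes from the product side's zero-point energy. Across all classes, over 8,144 computed steps in which one molecule becomes two (none larger than 24 non-hydrogen atoms), the middle one of the corrections is -3.8 kcal/mol; four in five stay between -5.0 kcal/mol and -2.4 kcal/mol; where no class is known, take 3.8 kcal/mol off the electronic reaction energy and keep a margin of 1.4 kcal/mol. In this one class 93 steps are counted: median correction -2.9 kcal/mol, four fifths of them between -3.2 kcal/mol and -2.5 kcal/mol; this step lies inside that range. On a further step of the class the estimate of the reaction energy with zero-point energy is its electronic reaction energy less 2.9 kcal/mol, give or take 0.4 kcal/mol (how far that range reaches from its median); a margin here is on the correction alone, not on the reaction energy's own accuracy. This step by the coarser rule: 14.1 kcal/mol, against 14.9 kcal/mol from the calculation, a gap of 0.8 kcal/mol, inside that rule's margin of 1.4 kcal/mol. By the class's median, 17.9 kcal/mol less 2.9 kcal/mol, the estimate for this step is 15.0 kcal/mol: a gap of 0.1 kcal/mol to the computed 14.9 kcal/mol, inside the class's margin of 0.4 kcal/mol; here the class's rule comes nearer.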